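Which bonds have to be made and broken between the named atoms in `COC(=O)[C:7](Br)=[CH2:3].C[C:9](=[O:6])[O:10][OH:2]>>COC(=O)[C@@:7]1(Br)[CH2:3][O:2]1.C[C:9]([OH:6])=[O:10]`?

The step drawn here, read from left to right, is an epoxidation of an alkene by a peracid (the Prilezhaev reaction).

Three bonds have to be made, C3-O2, C7-O2 and H2-O6, and two have to be broken, O2-H2 and O2-O10. Three further bonds change their order: C3-C7 drops to a single bond, O10-C9 rises to a double bond, and C9-O6 drops to a single bond.

The alkene is `[CH2:3]=[C:7](Br)C(=O)OC`. Its double bond joins C3 to C7. C3 is a methylene end that carries two hydrogens. C7 carries a bromine atom and the ester group, a methyl ester attached through its carbonyl carbon. The bromine atom and the ester group hold none of the bonds that change.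

The peracid is `C[C:9](=[O:6])[O:10][OH:2]`, peracetic acid. It has three oxygen atoms. C9 carries a methyl group, has a double bond to O6 and a single bond to O10. O10 is joined by a single bond to O2, and O2 carries H2. The methyl group on C9 likewise holds none of the bonds that change.

Each of the two products holds part of the peracid. New in `COC(=O)[C@@:7]1(Br)[CH2:3][O:2]1` is a three-membered ring of C3, C7 and O2, an epoxide, in which C7 bears the bromine atom and the ester group and C3 bears two hydrogens. C7 is a stereocentre, drawn with one configuration. The other product, `C[C:9](=[O:10])[OH:6]`, is acetic acid, with two of the three oxygen atoms of the peracid: O6 now bears the former H2, and O10 is now the carbonyl oxygen.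

B3LYP-D3(BJ)/def2-SVP for energies, geometries and harmonic frequencies alike, ideal gases at 298.15 K and 1 atm each; in this class two molecules meet at the saddle point, and barriers count from the separated molecules. From electronic to Gibbs free energy a barrier adds three changes: zero-point energy, thermal enthalpy, and entropy times minus the temperature. A correction of +11.0 kcal/mol leads from 15.9 kcal/mol in electronic energy to 26.9 kcal/mol in free energy. The entropy term alone comes to +11.1 kcal/mol: at the saddle point two molecules move as one unit, and free motion has turned into vibration. 177 reactions of the class are counted: their median correction is +10.8 kcal/mol, and four of five run from +10.2 kcal/mol to +11.8 kcal/mol; here it lies inside that range. A margin of 1.0 kcal/mol around the electronic barrier plus 10.8 kcal/mol took in at least four in five of these reactions: keep it for a further reaction. For this reaction the sum is 26.7 kcal/mol, the computed barrier 26.9 kcal/mol: a gap of 0.2 kcal/mol, inside the margin. B3LYP-D3(BJ)/def2-SVP puts this step's electronic barrier too low: on the same geometries ωB97M-V/def2-TZVP gives 29.5 kcal/mol.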